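The forecaster thought first of a migrating carbonyl carbon. Let us put the structures on the board and see what that means. The reactant `C[C:1]1=[C:3](N)[CH2:8][C:5](=O)O1` is a five-membered ring: the ring oxygen joins C1 and C5, C1 bears a methyl group and is doubly bonded to C3, C3 bears the amino group, and the methylene carbon C8 links C3 to the carbonyl carbon C5. The product `[CH2:8]=[C:3](N)[C@:1]1(C)O[C:5]1=O` is a three-membered ring made of C1, the oxygen and C5. To get there, C8-C5 breaks and C5-C1 forms. In the drawings C1-C3 drops to a single bond and C8-C3 rises to a double bond. The reacting atoms C1, C3, C8 and C5 form a ring of four atoms at the saddle point.

The forecaster reasoned that the double bond would merely be moved and that everything else would work against the small ring. It reasoned that the carbonyl carbon would be forced into a geometry it dislikes and that the conjugation of the five-membered ring would be given up. The amino group and the methyl group were thought to help a little, and the forecaster judged that they could not make up for the cost. The forecaster concluded that the saddle point should already carry much of the burden of the small ring, so the climb should be very high. From the energetic cost of the product it inferred that the saddle point would look like the product. The new bond should then be rather short for a partial bond, and the old one should be stretched beyond a normal single bond yet not severed.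

Now we turn to the geometry. We start from C8-C5 measuring 1.53 Å at the reactant end of the path, and we are heading for C5-C1 measuring 1.46 Å at the product end of the path. In between, the optimised saddle point has C5-C1 measuring 1.73 Å at the transition state. For this new bond, the forecast of 1.90 Å for C5-C1 is 0.17 Å longer than the calculated value. The bond to the methylene carbon comes next, and we find C8-C5 measuring 2.08 Å. The forecast of 2.10 Å for C8-C5 is 0.02 Å longer than the calculated value and counts as a hit.

How far along are the two bonds? A word on our yardstick: bond orders are Wiberg bond orders in the IAO basis and charges are IAO charges, at B3LYP-D3(BJ)/def2-SVP. On that yardstick we have C5-C1 with a bond order of 0.53 at the transition state and C8-C5 with a bond order of 0.42. Put as progress, the two forming and breaking bonds have made 57% of their change in bond order on average. Regarding the place of the saddle point on the path, the blind forecast that the transition state would be late does not hold: this is a central transition state.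

That leaves the height of the climb. Our convention is this: what follows is electronic energy at ωB97M-V/def2-TZVP on geometries from B3LYP-D3(BJ)/def2-SVP in the gas phase wherever nothing else is named, with each barrier counted from the minimum at the reactant end of the path. The calculation gives a barrier of 77.6 kcal/mol in electronic energy above the minimum at the reactant end of the path at ωB97M-V/def2-TZVP//B3LYP-D3(BJ)/def2-SVP in the gas phase. Against that figure, the blind forecast of 52.0 kcal/mol for the barrier in electronic energy above the minimum at the reactant end of the path at ωB97M-V/def2-TZVP//B3LYP-D3(BJ)/def2-SVP in the gas phase lies 25.6 kcal/mol under the calculated value.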